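`[Cl:2][C:9][Cl:3].C[Si](C)(C)[C:7]#[CH:5]`

The carbene carbon C9 carries two chlorine atoms, Cl2 and Cl3, and no further substituent. Across the triple bond of the partner, C7 bears the trimethylsilyl group and C5 bears one hydrogen. The reaction as drawn is `[Cl:2][C:9][Cl:3].C[Si](C)(C)[C:7]#[CH:5]>>C[Si](C)(C)[C:7]1=[CH:5][C@:9]1([Cl:2])[Cl:3]`. As drawn, from left to right, this step is an addition of a singlet carbene to an alkyne (a cyclopropene forms). Two bonds form, C9-C5 and C9-C7, and C5-C7 drops to a double bond. The product holds a three-membered ring.

The forecaster reasoned that lone-pair donation from the two chlorines would tame the empty orbital of the carbene. It reasoned that an alkyne would be a poorer partner than an alkene. The forecaster thought that the silyl group would help somewhat by making the alkyne a better donor. The forecaster concluded that a barrier would remain on the electronic surface. For the overall step, the forecaster expected a downhill course, and it thought that the tight ring would take back part of the gain.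

How high is the saddle point? Barriers are counted from the separated molecules; unless something else is named they are given in electronic energy, in the gas phase, at ωB97M-V/def2-TZVP//B3LYP-D3(BJ)/def2-SVP. The calculation arrives at a barrier in electronic energy above the separated molecules at ωB97M-V/def2-TZVP//B3LYP-D3(BJ)/def2-SVP in the gas phase that comes to 3.8 kcal/mol. On the height of the climb, the blind forecast of 10.0 kcal/mol for the barrier in electronic energy above the separated molecules at ωB97M-V/def2-TZVP//B3LYP-D3(BJ)/def2-SVP in the gas phase was 6.2 kcal/mol too high.

The first correction gives a barrier in electronic energy with zero-point energy above the separated molecules at ωB97M-V/def2-TZVP//B3LYP-D3(BJ)/def2-SVP in the gas phase that comes to 4.1 kcal/mol. Next comes a barrier in enthalpy above the separated molecules at ωB97M-V/def2-TZVP//B3LYP-D3(BJ)/def2-SVP in the gas phase that comes to 4.0 kcal/mol. The free energy of activation is the difference in free energy between the saddle point and the chosen starting state, at a given temperature and standard state. That quantity appears first as a barrier in free energy (harmonic, 1 atm) above the separated molecules at ωB97M-V/def2-TZVP//B3LYP-D3(BJ)/def2-SVP in the gas phase that comes to 14.5 kcal/mol. Treating the low modes differently brings a barrier in free energy (low modes after Grimme, 1 atm) above the separated molecules at ωB97M-V/def2-TZVP//B3LYP-D3(BJ)/def2-SVP in the gas phase that comes to 15.6 kcal/mol. A change of standard state alone leads to a barrier in free energy (harmonic, 1 M) above the separated molecules at ωB97M-V/def2-TZVP//B3LYP-D3(BJ)/def2-SVP in the gas phase that comes to 12.6 kcal/mol. With both treatments in place, the calculation has a barrier in free energy (low modes after Grimme, 1 M) above the separated molecules at ωB97M-V/def2-TZVP//B3LYP-D3(BJ)/def2-SVP in the gas phase that comes to 13.7 kcal/mol.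

The count can also begin elsewhere, because the two molecules form a complex at the reactant end of the path. From that minimum the calculation yields a barrier in electronic energy above the complex of the two partners at ωB97M-V/def2-TZVP//B3LYP-D3(BJ)/def2-SVP in the gas phase that comes to 7.6 kcal/mol. The same starting point carries a barrier in free energy (low modes after Grimme, 1 M) above the complex of the two partners at ωB97M-V/def2-TZVP//B3LYP-D3(BJ)/def2-SVP in the gas phase that comes to 8.8 kcal/mol.

What remains is where the step leads. The path ends with a reaction energy in electronic energy between the minima at the two ends of the path at ωB97M-V/def2-TZVP//B3LYP-D3(BJ)/def2-SVP in the gas phase that comes to -59.9 kcal/mol. The geometry level has a reaction energy in electronic energy between the minima at the two ends of the path at B3LYP-D3(BJ)/def2-SVP in the gas phase that comes to -64.2 kcal/mol. The two sides as separate molecules show a reaction energy in electronic energy between the separate, relaxed molecules of the two sides at ωB97M-V/def2-TZVP//B3LYP-D3(BJ)/def2-SVP in the gas phase that comes to -63.7 kcal/mol. The blind forecast of -46.0 kcal/mol for the reaction energy in electronic energy between the separate, relaxed molecules of the two sides at ωB97M-V/def2-TZVP//B3LYP-D3(BJ)/def2-SVP in the gas phase was 17.7 kcal/mol too high.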